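Bonds to make and break in `C[C:8](=[O:4])[SiH2:6]C1CCCC1>>C[C:8][O:4][SiH2:6]C1CCCC1`: Si6-O4 forms, Si6-C8 breaks. As drawn, from left to right, this step is a 1,2-shift of silicon from carbon to oxygen in an acylsilane. Third bond to track: C8-O4 drops to a single bond. So there are three atoms to keep in view, Si6, O4 and C8, and one bond forms, one breaks, one changes order.

Start with the reactant, `C[C:8](=[O:4])[SiH2:6]C1CCCC1`. C8 is the carbonyl carbon and has three neighbours: a methyl group, O4 through the double bond, and Si6. O4 is terminal, bonded to C8 and to nothing else. Si6 has four neighbours: C8, two hydrogens, and one carbon of a cyclopentyl ring. That ring has five carbons, all saturated, and is joined to silicon through a single ring carbon. None of its bonds is on my list of changes. The same goes for the methyl group on C8 and for the two silicon-hydrogen bonds. The drawing has no formal charge on either side. Both sides hold the same atoms, so the two structures are isomers, and no second reagent is drawn.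

Now the product, `C[C:8][O:4][SiH2:6]C1CCCC1`. New in it is the Si6-O4 bond. O4 now has single bonds to Si6 and C8. Si6 keeps its two hydrogens and its cyclopentyl ring, with O4 as its fourth neighbour. As drawn, C8 is a neutral carbene carbon with two neighbours: the methyl group and O4.

In this class one molecule passes through the saddle point; level, geometries and harmonic frequencies: B3LYP-D3(BJ)/def2-SVP, gas phase; both barriers count from the reactant at its lowest located minimum. The energy that vibrations keep at absolute zero, the zero-point energy, differs between starting point and saddle point: that difference is added. The barrier goes from 36.8 kcal/mol in electronic energy to 35.9 kcal/mol with zero-point energy: by -0.9 kcal/mol. Four in five of 81 counted reactions of the class show a correction from -1.1 kcal/mol to -0.4 kcal/mol, median -0.7 kcal/mol. What to try on a further reaction of the class: take off 0.7 kcal/mol, allow a margin of 0.4 kcal/mol; at least four cases in five stayed inside that. What the median correction gives here, 36.1 kcal/mol, misses the computed 35.9 kcal/mol by 0.2 kcal/mol: inside the margin.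

How often such an estimate holds was counted on some computed cases of the class; for further cases it may hold less often.

B3LYP-D3(BJ)/def2-SVP puts this step's electronic barrier too high: on the same geometries ωB97M-V/def2-TZVP gives 29.6 kcal/mol.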